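Let us put the bonds on the board with their labels: `CC(C)(C)[C:2]1=[C:7](C)[CH2:5][O:6][C:4](=O)[CH2:8]1>>CC(C)(C)[C:2]([C:7](C)=[CH2:5])=[CH2:8].O=[C:4]=[O:6]`. C8-C4 breaks and C5-O6 breaks. C8-C2 rises to a double bond, C7-C5 rises to a double bond, O6-C4 rises to a double bond, and C2-C7 drops to a single bond. We walk around the ring of `C[C:7]1=[C:2](C(C)(C)C)[CH2:8][C:4](=O)[O:6][CH2:5]1`: C2, C7, C5, O6, C4, C8 and back to C2, six atoms, with the tert-butyl group on C2, the methyl group on C7 and the carbonyl oxygen on C4. What leaves is `O=[C:4]=[O:6]`, which is C4 with its two oxygens. What remains is `[CH2:5]=[C:7](C)[C:2](=[CH2:8])C(C)(C)C`, with C8, C2, C7 and C5 as a chain of four carbons. The step drawn here, read from left to right, is a retro-hetero-Diels-Alder loss of carbon dioxide from a 3,6-dihydro-2-pyranone to a diene.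

The saddle point and the minima on both sides were optimised at B3LYP-D3(BJ)/def2-SVP, and each of the other levels we look at today is a single point on those geometries. So we have three questions on the board. How high is this saddle point above the reactant? What sign does the reaction energy carry at each level? And how far does each number differ from level to level?

We fix our convention now: what follows is electronic energy at B3LYP-D3(BJ)/def2-SVP in the gas phase wherever nothing else is named, with each barrier counted from the reactant at its lowest located minimum. The calculation gives a barrier in electronic energy above the reactant at its lowest located minimum at B3LYP-D3(BJ)/def2-SVP in the gas phase that comes to 38.9 kcal/mol. Across the step we write down a 3.2 kcal/mol reaction energy in electronic energy between the separate, relaxed molecules of the two sides at B3LYP-D3(BJ)/def2-SVP in the gas phase.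

We keep the name in front of the slash and take another basis set. This single point brings a barrier in electronic energy above the reactant at its lowest located minimum at B3LYP-D3(BJ)/6-31G(d)//B3LYP-D3(BJ)/def2-SVP in the gas phase that comes to 37.7 kcal/mol. For the two sides we note a 3.9 kcal/mol reaction energy in electronic energy between the separate, relaxed molecules of the two sides at B3LYP-D3(BJ)/6-31G(d)//B3LYP-D3(BJ)/def2-SVP in the gas phase. In electronic energy in the gas phase, the change from B3LYP-D3(BJ)/def2-SVP to B3LYP-D3(BJ)/6-31G(d)//B3LYP-D3(BJ)/def2-SVP lowers the barrier, counted from the reactant at its lowest located minimum, by 1.3 kcal/mol.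

Now we put a new name in front of the slash, with two basis sets to take in turn. The single point with the first of them brings a barrier in electronic energy above the reactant at its lowest located minimum at ωB97X-D/6-311+G(d,p)//B3LYP-D3(BJ)/def2-SVP in the gas phase that comes to 42.5 kcal/mol. Beside it on the board goes a 0.4 kcal/mol reaction energy in electronic energy between the separate, relaxed molecules of the two sides at ωB97X-D/6-311+G(d,p)//B3LYP-D3(BJ)/def2-SVP in the gas phase. In electronic energy in the gas phase, the change from B3LYP-D3(BJ)/def2-SVP to ωB97X-D/6-311+G(d,p)//B3LYP-D3(BJ)/def2-SVP raises the barrier, counted from the reactant at its lowest located minimum, by 3.6 kcal/mol.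

With the second basis set we write a barrier in electronic energy above the reactant at its lowest located minimum at ωB97X-D/def2-TZVP//B3LYP-D3(BJ)/def2-SVP in the gas phase that comes to 43.6 kcal/mol. The two sides now carry a -0.3 kcal/mol reaction energy in electronic energy between the separate, relaxed molecules of the two sides at ωB97X-D/def2-TZVP//B3LYP-D3(BJ)/def2-SVP in the gas phase. In electronic energy in the gas phase, the change from B3LYP-D3(BJ)/def2-SVP to ωB97X-D/def2-TZVP//B3LYP-D3(BJ)/def2-SVP raises the barrier, counted from the reactant at its lowest located minimum, by 4.7 kcal/mol.

One more name goes in front of the slash. Its single point on the same geometries brings a barrier in electronic energy above the reactant at its lowest located minimum at ωB97M-V/def2-TZVP//B3LYP-D3(BJ)/def2-SVP in the gas phase that comes to 44.5 kcal/mol. For the two sides we note a 1.3 kcal/mol reaction energy in electronic energy between the separate, relaxed molecules of the two sides at ωB97M-V/def2-TZVP//B3LYP-D3(BJ)/def2-SVP in the gas phase. In electronic energy in the gas phase, the change from B3LYP-D3(BJ)/def2-SVP to ωB97M-V/def2-TZVP//B3LYP-D3(BJ)/def2-SVP raises the barrier, counted from the reactant at its lowest located minimum, by 5.6 kcal/mol.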